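`CC(=O)/[C:5](=[CH:2]\COC[CH:4]=[CH2:1])[CH:7]=[CH2:6]`

An acetyl group sits on C5 in the step `CC(=O)/[C:5](=[CH:2]\COC[CH:4]=[CH2:1])[CH:7]=[CH2:6]>>CC(=O)[C:5]1=[CH:7][CH2:6][CH2:1][C@H:4]2COC[C@@H:2]21`. C5 is also bonded to C2 and to C7, and C7 carries the terminal methylene C6. C2 carries a methylene that runs through the ether oxygen and a second methylene to C4, and C4 is double-bonded to the terminal carbon C1. C2-C4 and C6-C1 form as new bonds. C5-C7 rises to a double bond, while C2-C5, C7-C6 and C4-C1 each drop to a single bond. The product `CC(=O)[C:5]1=[CH:7][CH2:6][CH2:1][C@H:4]2COC[C@H:2]12` holds a six-membered carbocycle fused to a five-membered ring containing the ether oxygen. The step drawn here, read from left to right, is an intramolecular Diels-Alder reaction. The transition state of this path has a trans ring fusion at the new C2-C4 bond.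

The forecaster reasoned that the acetyl group withdrew from the diene. It reasoned that the plain alkene lacked any activation, so the usual polarized matching should be absent. The forecaster expected a barrier toward the range of an unactivated diene and alkene. The tether was thought to help entropically but not electronically. The forecaster reasoned that two pi bonds becoming two sigma bonds should make the step downhill. It expected the acetyl group to stay conjugated with the surviving double bond.

To put figures on this, energies are given in electronic energy at ωB97M-V/def2-TZVP//B3LYP-D3(BJ)/def2-SVP in the gas phase and a barrier is counted from the reactant at its lowest located minimum, unless something else is named. For this saddle point the calculation gives a 22.4 kcal/mol barrier in electronic energy above the reactant at its lowest located minimum at ωB97M-V/def2-TZVP//B3LYP-D3(BJ)/def2-SVP in the gas phase. On that electronic barrier, the blind forecast of 27.0 kcal/mol for the barrier in electronic energy above the reactant at its lowest located minimum at ωB97M-V/def2-TZVP//B3LYP-D3(BJ)/def2-SVP in the gas phase came out 4.6 kcal/mol too high.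

Zero-point energy enters next, with a 23.4 kcal/mol barrier in electronic energy with zero-point energy above the reactant at its lowest located minimum at ωB97M-V/def2-TZVP//B3LYP-D3(BJ)/def2-SVP in the gas phase. The enthalpy comes out as a 22.0 kcal/mol barrier in enthalpy above the reactant at its lowest located minimum at ωB97M-V/def2-TZVP//B3LYP-D3(BJ)/def2-SVP in the gas phase. The free energy stands at a 26.4 kcal/mol barrier in free energy (harmonic, 1 atm) above the reactant at its lowest located minimum at ωB97M-V/def2-TZVP//B3LYP-D3(BJ)/def2-SVP in the gas phase. The treatment of low modes after Grimme gives each vibration an entropy between that of a harmonic oscillator and that of a free rotor, closer to the rotor the softer the vibration, and it leaves zero-point energy and enthalpy harmonic. With that treatment the calculation arrives at a 25.2 kcal/mol barrier in free energy (low modes after Grimme, 1 atm) above the reactant at its lowest located minimum at ωB97M-V/def2-TZVP//B3LYP-D3(BJ)/def2-SVP in the gas phase. The standard state comes next, with a 26.4 kcal/mol barrier in free energy (harmonic, 1 M) above the reactant at its lowest located minimum at ωB97M-V/def2-TZVP//B3LYP-D3(BJ)/def2-SVP in the gas phase. Its low-mode counterpart is a 25.2 kcal/mol barrier in free energy (low modes after Grimme, 1 M) above the reactant at its lowest located minimum at ωB97M-V/def2-TZVP//B3LYP-D3(BJ)/def2-SVP in the gas phase.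

The geometries can stay while the method changes: on the geometries optimised at B3LYP-D3(BJ)/def2-SVP, the saddle point's and those of the minima on both sides, the barrier in electronic energy above the reactant at its lowest located minimum in the gas phase comes to 16.8 kcal/mol at B3LYP-D3(BJ)/def2-SVP, 19.6 kcal/mol at B3LYP-D3(BJ)/def2-TZVP, 23.5 kcal/mol at ωB97X-D/def2-TZVP and 22.4 kcal/mol at ωB97M-V/def2-TZVP. Taken one at a time, going from B3LYP-D3(BJ)/def2-SVP to B3LYP-D3(BJ)/def2-TZVP//B3LYP-D3(BJ)/def2-SVP, in electronic energy in the gas phase, raises the barrier, counted from the reactant at its lowest located minimum, by 2.8 kcal/mol. In the same way, going from B3LYP-D3(BJ)/def2-SVP to ωB97X-D/def2-TZVP//B3LYP-D3(BJ)/def2-SVP, in electronic energy in the gas phase, raises the barrier, counted from the reactant at its lowest located minimum, by 6.7 kcal/mol.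

Continuum solvent comes last. The barrier, counted from the reactant at its lowest located minimum, moves by 0.5 kcal/mol on the way from the gas phase into a conductor-like polarizable continuum model of acetonitrile, at B3LYP-D3(BJ)/def2-SVP, in electronic energy: the two values count as about the same. With the other model of that solvent, the barrier, counted from the reactant at its lowest located minimum, moves by 0.5 kcal/mol on the way from the gas phase into the SMD (solvation model based on density) continuum model of acetonitrile, at B3LYP-D3(BJ)/def2-SVP, in electronic energy: the two values count as about the same. For the second solvent, the barrier, counted from the reactant at its lowest located minimum, moves by 0.2 kcal/mol on the way from the gas phase into a conductor-like polarizable continuum model of toluene, at B3LYP-D3(BJ)/def2-SVP, in electronic energy: the two values count as about the same. Its other model completes the series: the barrier, counted from the reactant at its lowest located minimum, moves by 0.2 kcal/mol on the way from the gas phase into the SMD (solvation model based on density) continuum model of toluene, at B3LYP-D3(BJ)/def2-SVP, in electronic energy: the two values count as about the same.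

The step has a reaction energy of -44.4 kcal/mol in electronic energy between the minima at the two ends of the path at ωB97M-V/def2-TZVP//B3LYP-D3(BJ)/def2-SVP in the gas phase. The same path shows a reaction energy of -42.0 kcal/mol in electronic energy between the minima at the two ends of the path at B3LYP-D3(BJ)/def2-SVP in the gas phase. Beside these stands a reaction energy of -42.9 kcal/mol in electronic energy between the reactant and the product, each at its lowest located minimum at ωB97M-V/def2-TZVP//B3LYP-D3(BJ)/def2-SVP in the gas phase. The blind forecast of -36.0 kcal/mol for the reaction energy in electronic energy between the reactant and the product, each at its lowest located minimum at ωB97M-V/def2-TZVP//B3LYP-D3(BJ)/def2-SVP in the gas phase came out 6.9 kcal/mol too high.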